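In `C1CC1[N+:4](=[CH2:3])[O-:6]` the nitrogen N4 bears a cyclopropyl group and a formal positive charge; it is double-bonded to the methylene carbon C3 and single-bonded to O6, which carries a formal negative charge. In `C[C:9](C)=[CH:2][N+](=O)[O-]` the carbons C9 and C2 share a double bond; C9 bears two methyl groups, and C2 bears one hydrogen and a nitro group. The step as drawn is `C1CC1[N+:4](=[CH2:3])[O-:6].C[C:9](C)=[CH:2][N+](=O)[O-]>>C[C:9]1(C)[CH2:3][N:4](C2CC2)[O:6][C@H:2]1[N+](=O)[O-]`. The step drawn here, read from left to right, is a 1,3-dipolar cycloaddition of a nitrone to an alkene. Two bonds form: C3-C9 joins the methylene carbon to the carbon with the two methyl groups, and O6-C2 joins the oxygen to the carbon with the nitro group. C3-N4 drops to a single bond, and C9-C2 drops to a single bond. N4 keeps its cyclopropyl group, and the nitro group stays on C2. The drawn product `C[C:9]1(C)[CH2:3][N:4](C2CC2)[O:6][C@H:2]1[N+](=O)[O-]` has a ring of five atoms: C9, C3, N4, O6 and C2. In it, C9 has four carbon neighbours: two methyl carbons, C3 and C2. Three things are open: how high the barrier is, where the transition state lies, and in which order the two new bonds change. In what follows, the level is B3LYP-D3(BJ)/def2-SVP in the gas phase, the energies are given in electronic energy and a barrier is counted from the complex of the two partners, unless something else is named. The path computed for this step runs through the endo saddle point, though the exo one is lower in energy. By bond order is meant the Wiberg bond order in the IAO basis. The pair to watch is C3-C9 and O6-C2: at 24% of the stretch of the path in which the bonds change, the electronic energy at B3LYP-D3(BJ)/def2-SVP in the gas phase is 11.9 kcal/mol above the complex of the two partners, with C3-C9 at 2.27 Å (bond order 0.22), O6-C2 at 2.40 Å (0.13). How high is the barrier for joining C3 to C9 and O6 to C2? The calculation finds a barrier that comes to 15.9 kcal/mol in electronic energy above the complex of the two partners at B3LYP-D3(BJ)/def2-SVP in the gas phase. Beside it stands a barrier that comes to 20.5 kcal/mol in electronic energy above the complex of the two partners at ωB97M-V/def2-TZVP//B3LYP-D3(BJ)/def2-SVP in the gas phase. Where does the transition state for closing C3-C9 and O6-C2 lie? The transition state comes at 43% of the stretch of the path in which the bonds change, and judged by how far the bond changes have come, the transition state is early. Which of C3-C9 and O6-C2 has come further at that point? C3-C9 is further along than O6-C2 at the transition state. Do the two bonds change together or one after the other? Along the path C3-C9 changes before O6-C2. C3-C9 reaches half of its change at 41% of the stretch of the path in which the bonds change, and O6-C2 reaches half of its change at 68% of that stretch. Attention returns to C3-C9 and O6-C2: at 98% of the stretch of the path in which the bonds change, the electronic energy at B3LYP-D3(BJ)/def2-SVP in the gas phase is 7.3 kcal/mol below the complex of the two partners, with C3-C9 at 1.57 Å (bond order 0.93), O6-C2 at 1.50 Å (0.91). The path goes on beyond the point at 98% of that stretch: the energy there is still 10.0 kcal/mol above the minimum at the product end of the path. For the whole step the calculation gives a reaction energy that comes to -17.3 kcal/mol in electronic energy between the minima at the two ends of the path at B3LYP-D3(BJ)/def2-SVP in the gas phase.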